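Groups next to the reacting atoms, as drawn in `C[C:4]1=[C:1](Br)[CH2:8][CH:2]=[CH:10][CH2:11]1>>C[c:4]1[c:1](Br)[cH:8][cH:2][cH:10][cH:11]1.[H][H]`: bromine on C1 beside C8, methyl on C4 beside C11. The step drawn here, read from left to right, is a loss of dihydrogen from a cyclohexa-1,4-diene to an arene. The diene `C[C:4]1=[C:1](Br)[CH2:8][CH:2]=[CH:10][CH2:11]1` is a ring of six carbons with two methylene carbons, C8 and C11, across the ring from each other; H8 sits on C8 and H11 on C11, each beside a second hydrogen. C1-C4 is the double bond carrying bromine and methyl; C10-C2 is the other double bond, with one hydrogen on each carbon. The C8-H8 and C11-H11 bonds break and the H8-H11 bond forms, giving `[H][H]`. C8-C1, C8-C2, C4-C11 and C11-C10 gain double-bond character, and C1-C4 and C10-C2 become ring bonds of the arene `C[c:4]1[cH:11][cH:10][cH:2][cH:8][c:1]1Br`, where C8 and C11 each carry one hydrogen. One level serves throughout, B3LYP-D3(BJ)/def2-SVP, and the energies are electronic; no structure was relaxed in a solvent model: each such model acts on the gas-phase geometries as they are; the zero of every barrier is the reactant at its lowest located minimum. In the gas phase this step's barrier is 48.3 kcal/mol; in a conductor-like polarizable continuum model of toluene it is 48.2 kcal/mol; the shift with the change of medium is -0.1 kcal/mol. Looking at all 117 counted steps of this class, the same change of medium shifts the barrier by -0.2 kcal/mol in the median, and by -0.3 kcal/mol to -0.1 kcal/mol in eight of ten; this step, itself counted, lies at the upper edge of that span. Where a further step of this class comes in, the estimate of the barrier in the conductor-like model of toluene is the value in the gas phase less 0.2 kcal/mol; the margin on that is 0.1 kcal/mol (so far does the span reach from its median); the margin tells how well the one medium's barrier can stand in for the other's, nothing on the continuum model's accuracy. Carried out on this step, the rule gives 48.3 kcal/mol less 0.2 kcal/mol, that is 48.1 kcal/mol; the calculation in the conductor-like model of toluene gives 48.2 kcal/mol; the two lie 0.1 kcal/mol apart, inside the margin; the barrier in the gas phase, left as it is, lies just as far from the value computed in the conductor-like model of toluene, 0.1 kcal/mol.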